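Start with the drawing and read off what sits on and next to the reacting atoms: `Cl[C:8]1=[C:5](C2CCC2)[C@H:9]2CC[C@@H:2]1[C:4]2=[O:7]>>[O+:7]#[C-:4].Cl[C:8]1=[CH:2]CC[CH:9]=[C:5]1C1CCC1`. The step drawn here, read from left to right, is a cheletropic loss of carbon monoxide from a cyclic ketone to a diene. What do you have on the left? A bicyclic ketone, built on a six-membered carbon ring. The carbonyl carbon C4 forms a one-atom bridge between C2 and C9. Which groups flank that bridge? C2 and C9 each carry one hydrogen and one ring methylene group. C2 is also bonded to C8, which bears the chlorine, and C9 to C5, which bears the cyclobutyl group. C8 and C5 share the double bond of the ring. And on the right? You have two molecules: carbon monoxide, with a formal negative charge on C4 and a formal positive charge on O7, and a chlorinated cyclohexadiene that carries the cyclobutyl group. What is gone? C2-C4 breaks, and C9-C4 breaks. What is new in the ring? C2-C8 rises to a double bond. C5-C9 rises to a double bond as well. C8-C5 drops to a single bond. And the carbonyl? C4-O7, a double bond on the left, is a triple bond on the right.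

The geometries come from B3LYP-D3(BJ)/def2-SVP and stay the same at both levels; the comparison is of electronic energies in the gas phase; each reaction energy is taken between the separate, relaxed molecules of the two sides. The reaction energy of this step is 11.8 kcal/mol at B3LYP-D3(BJ)/def2-SVP, 6.5 kcal/mol at B3LYP-D3(BJ)/def2-TZVP: a shift of -5.3 kcal/mol. For this class (454 counted steps), shifts run from -6.9 kcal/mol to -5.6 kcal/mol in eight cases of ten, with a median of -6.3 kcal/mol; among those counted, this step lies over that span. With a further step of this class in hand, the class's rule gives its reaction energy at B3LYP-D3(BJ)/def2-TZVP as the one at B3LYP-D3(BJ)/def2-SVP less 6.3 kcal/mol; the margin is 0.7 kcal/mol (how far the span above reaches from its median); it is the shift's spread that the margin measures: how near either level comes to the true value is another matter. This step by the rule: 11.8 kcal/mol less 6.3 kcal/mol comes to 5.5 kcal/mol, against 6.5 kcal/mol at B3LYP-D3(BJ)/def2-TZVP; the difference, 1.0 kcal/mol, is outside the margin.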